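`CC(=O)O/[CH:5]=[CH:4]\[CH:7]=[CH2:9].O=C/[CH:1]=[CH:8]/Cl`

Two carbon-carbon bonds have to be made: C9-C8 forms and C5-C1 forms. No bond is marked as breaking. The diene `CC(=O)O/[CH:5]=[CH:4]\[CH:7]=[CH2:9]` carries an acetoxy group on C5 and ends in a methylene group at C9. Its partner `O=C/[CH:1]=[CH:8]/Cl` carries the aldehyde group on C1 and the chlorine on C8.

What happens to the bonds in between? In the drawn structures C9-C7 drops to a single bond, C4-C5 drops to a single bond, and C8-C1 drops to a single bond, while C7-C4 rises to a double bond. The product `CC(=O)O[C@@H]1C=CC[C@H](Cl)[C@H]1C=O` is a cyclohexene with acetoxy, aldehyde and chlorine on three neighbouring ring carbons.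

What shape does the saddle point have? The reacting atoms form a ring of six atoms there, the diene is s-cis, and the approach is endo. This saddle point and the minima on both sides were optimised at B3LYP-D3(BJ)/def2-SVP in the gas phase. Every other level named below is a single point on those geometries.

How high is the barrier at the level of the geometry? A convention comes in here: what follows is electronic energy at B3LYP-D3(BJ)/def2-SVP in the gas phase wherever nothing else is named, with each barrier counted from the separated molecules. The optimised structures yield a 10.9 kcal/mol barrier in electronic energy above the separated molecules at B3LYP-D3(BJ)/def2-SVP in the gas phase. On the product side the same structures yield a reaction energy in electronic energy between the separate, relaxed molecules of the two sides at B3LYP-D3(BJ)/def2-SVP in the gas phase that comes to -43.2 kcal/mol.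

How does the number differ when another level is applied to these structures? Take the second hybrid level with its triple-zeta basis set. The single points deliver a 14.6 kcal/mol barrier in electronic energy above the separated molecules at PBE0-D3(BJ)/def2-TZVP//B3LYP-D3(BJ)/def2-SVP in the gas phase. As for the difference, in electronic energy in the gas phase, the change from B3LYP-D3(BJ)/def2-SVP to PBE0-D3(BJ)/def2-TZVP//B3LYP-D3(BJ)/def2-SVP raises the barrier, counted from the separated molecules, by 3.7 kcal/mol. For the whole step the calculation has a reaction energy in electronic energy between the separate, relaxed molecules of the two sides at PBE0-D3(BJ)/def2-TZVP//B3LYP-D3(BJ)/def2-SVP in the gas phase that comes to -45.3 kcal/mol.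

What does the third level say of the same saddle point? Here the single points come to an 18.9 kcal/mol barrier in electronic energy above the separated molecules at ωB97M-V/def2-TZVP//B3LYP-D3(BJ)/def2-SVP in the gas phase. For the step from end to end they show a reaction energy in electronic energy between the separate, relaxed molecules of the two sides at ωB97M-V/def2-TZVP//B3LYP-D3(BJ)/def2-SVP in the gas phase that comes to -45.8 kcal/mol. Set against the level of the geometry, in electronic energy in the gas phase, the change from B3LYP-D3(BJ)/def2-SVP to ωB97M-V/def2-TZVP//B3LYP-D3(BJ)/def2-SVP raises the barrier, counted from the separated molecules, by 8.0 kcal/mol.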